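The bonds that have to be made and broken are read from the labelled reaction `C[N+:2](=[CH2:7])[N-:9]C(=O)C(F)(F)F.c1cc([C:6]#[CH:5])ccn1>>C[N:2]1[CH2:7][C:6](c2ccncc2)=[CH:5][N:9]1C(=O)C(F)(F)F`. As drawn, from left to right, this step is a 1,3-dipolar cycloaddition of an azomethine imine to an alkyne. The azomethine imine is `C[N+:2](=[CH2:7])[N-:9]C(=O)C(F)(F)F`, a chain of three atoms: C7, N2 and N9. C7 is a methylene end, bearing two hydrogens and joined by a double bond to N2. N2 carries the formal positive charge and a methyl group. N9, singly bonded to N2, carries the formal negative charge and a trifluoroacetyl group, whose carbonyl carbon stands directly on N9. The alkyne is `c1cc([C:6]#[CH:5])ccn1`, a terminal one: C5 bears a hydrogen, and C6 bears a pyridine ring, attached at the ring carbon opposite the ring nitrogen. Two bonds form: C7-C6 joins the methylene end to the carbon that bears the pyridine ring, and N9-C5 joins the acylated nitrogen to the carbon that bears the hydrogen. In the same step C7-N2 drops to a single bond, C6-C5 drops from a triple to a double bond, and both formal charges are gone. The product `C[N:2]1[CH2:7][C:6](c2ccncc2)=[CH:5][N:9]1C(=O)C(F)(F)F` has a new five-membered ring of N2, C7, C6, C5 and N9, with its one carbon-carbon double bond between the pyridine-bearing C6 and the hydrogen-bearing C5, and with C7 as a ring methylene between N2 and C6. On geometries from B3LYP-D3(BJ)/def2-SVP throughout: electronic energies in the gas phase, with barriers from the separated molecules. The barrier of this step: 6.6 kcal/mol at B3LYP-D3(BJ)/def2-SVP; 10.9 kcal/mol at B3LYP-D3(BJ)/def2-TZVP; the move, +4.3 kcal/mol. The class's own record, 54 steps computed alike: a median move of +3.3 kcal/mol, eight of ten from +2.9 kcal/mol to +4.3 kcal/mol: this step lies at the upper edge of that span. For a next step computed alike expect the barrier at B3LYP-D3(BJ)/def2-TZVP within 1.0 kcal/mol of its barrier at B3LYP-D3(BJ)/def2-SVP plus the class's median: the sum lay that near in eight of ten or more of the steps counted. With nothing added this step's barriers at B3LYP-D3(BJ)/def2-SVP and at B3LYP-D3(BJ)/def2-TZVP lie 4.3 kcal/mol apart; with the median added the sum reads 9.9 kcal/mol and misses by 1.0 kcal/mol: within the allowance. None of the 54 steps counted is this step.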